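Look first at what sits on the reacting atoms in `CC[N+:6](=[CH2:2])[O-:9].O=C(C(F)(F)F)[C:5]1=[CH:3]CCC1>>CC[N:6]1[CH2:2][C@:5]2(C(=O)C(F)(F)F)CCC[C@@H:3]2[O:9]1`. C2 is a bare methylene end on N6, and N6 also carries an ethyl group and the oxygen O9. On the other partner, C5 carries the trifluoroacetyl group and belongs to a five-membered ring. Its neighbour C3 sits in that same ring and has one hydrogen. Two bonds form, C2-C5 and O9-C3, and C5-C3 and C2-N6 each drop to a single bond. The new five-membered ring holds N6, C2, C5, C3 and O9, and C5 ends up with four carbon neighbours.

As drawn, from left to right, this step is a 1,3-dipolar cycloaddition of a nitrone to an alkene. The ring that holds the reacting double bond sits under the dipole's middle atom, and the group on that ring's reacting carbon points away from that atom.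

What should this cost? The forecaster reasoned that the trifluoroacetyl group would lower the alkene's empty orbital and that the barrier would sit below that of a plain cyclopentene. It expected the new quaternary carbon at C5 to add a slight cost. For the energy of the whole step, the forecaster reasoned that two pi bonds would trade for two sigma bonds and that the nitrone would lose its charge separation. It expected the new fused ring system and the carbonyl's lost conjugation with the alkene to offset some of that gain. The reaction should still release energy on balance.

Now for the numbers. The level is ωB97M-V/def2-TZVP//B3LYP-D3(BJ)/def2-SVP in the gas phase, the energies are given in electronic energy and a barrier is counted from the separated molecules, unless something else is named. The calculation gives an 8.2 kcal/mol barrier at ωB97M-V/def2-TZVP//B3LYP-D3(BJ)/def2-SVP in the gas phase, in electronic energy, above the separated molecules. The blind forecast of 14.5 kcal/mol for the barrier in electronic energy above the separated molecules at ωB97M-V/def2-TZVP//B3LYP-D3(BJ)/def2-SVP in the gas phase turned out 6.3 kcal/mol too high.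

A barrier needs a zero, and two partners offer two of them. The second zero yields a 13.8 kcal/mol barrier at ωB97M-V/def2-TZVP//B3LYP-D3(BJ)/def2-SVP in the gas phase, in electronic energy, above the complex of the two partners. The method behind the geometries has its own figure for the gap between the two zeros. Counted from the complex of the two partners the barrier in electronic energy at B3LYP-D3(BJ)/def2-SVP in the gas phase is 8.7 kcal/mol higher than counted from the separated molecules. The depth of the complex is no sharp number here: in a double-zeta basis close partners borrow each other's basis functions, and that lowers both the complex and the transition state by a few kcal/mol against the separated molecules.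

Next, keep the structures and swap the method. One set of structures, the saddle point and the minima on both sides as optimised at B3LYP-D3(BJ)/def2-SVP, gives a barrier in electronic energy above the separated molecules in the gas phase of 3.7 kcal/mol at B3LYP-D3(BJ)/def2-SVP, 13.4 kcal/mol at B3LYP/6-31G(d), 6.9 kcal/mol at M06-2X/6-311+G(d,p), 10.4 kcal/mol at ωB97X-D/def2-TZVP and 8.2 kcal/mol at ωB97M-V/def2-TZVP. Spelled out one method at a time, with B3LYP-D3(BJ)/def2-SVP as the reference, B3LYP/6-31G(d)//B3LYP-D3(BJ)/def2-SVP gives a barrier, counted from the separated molecules, that is 9.7 kcal/mol higher, in electronic energy in the gas phase. Next, with B3LYP-D3(BJ)/def2-SVP as the reference, M06-2X/6-311+G(d,p)//B3LYP-D3(BJ)/def2-SVP gives a barrier, counted from the separated molecules, that is 3.2 kcal/mol higher, in electronic energy in the gas phase. Then, with B3LYP-D3(BJ)/def2-SVP as the reference, ωB97X-D/def2-TZVP//B3LYP-D3(BJ)/def2-SVP gives a barrier, counted from the separated molecules, that is 6.7 kcal/mol higher, in electronic energy in the gas phase.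

Last comes the surrounding medium. The barrier, counted from the separated molecules, moves by 0.7 kcal/mol on the way from the gas phase into a conductor-like polarizable continuum model of toluene, at B3LYP-D3(BJ)/def2-SVP, in electronic energy: the two values count as about the same. In the other model of that solvent, the barrier, counted from the separated molecules, rises by 1.4 kcal/mol on the way from the gas phase into the SMD (solvation model based on density) continuum model of toluene, at B3LYP-D3(BJ)/def2-SVP, in electronic energy. For the second solvent, the barrier, counted from the separated molecules, rises by 1.3 kcal/mol on the way from the gas phase into a conductor-like polarizable continuum model of acetonitrile, at B3LYP-D3(BJ)/def2-SVP, in electronic energy. In its other model, the barrier, counted from the separated molecules, moves by 0.9 kcal/mol on the way from the gas phase into the SMD (solvation model based on density) continuum model of acetonitrile, at B3LYP-D3(BJ)/def2-SVP, in electronic energy: the two values count as about the same.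

Where does the step lead? The path ends with a reaction energy of -21.7 kcal/mol at ωB97M-V/def2-TZVP//B3LYP-D3(BJ)/def2-SVP in the gas phase, in electronic energy, between the minima at the two ends of the path. The geometry's method gives a reaction energy of -15.0 kcal/mol at B3LYP-D3(BJ)/def2-SVP in the gas phase, in electronic energy, between the minima at the two ends of the path. The full count shows a reaction energy of -33.1 kcal/mol at ωB97M-V/def2-TZVP//B3LYP-D3(BJ)/def2-SVP in the gas phase, in electronic energy, between the separate, relaxed molecules of the two sides. The blind forecast of -27.0 kcal/mol for the reaction energy in electronic energy between the separate, relaxed molecules of the two sides at ωB97M-V/def2-TZVP//B3LYP-D3(BJ)/def2-SVP in the gas phase turned out 6.1 kcal/mol too high.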